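Let us start with what we can read off the board. Here is the methyl member as drawn, `CC(=O)N1[CH2:1][CH:7]=[C:6](C)[CH2:4]1>>CC(=O)n1[cH:1][cH:7][c:6](C)[cH:4]1.[H][H]`, and here is the methoxy member, `CO[C:6]1=[CH:7][CH2:1]N(C(C)=O)[CH2:4]1>>CO[c:6]1[cH:7][cH:1]n(C(C)=O)[cH:4]1.[H][H]`. In both, an acetyl group sits on the ring nitrogen, and that nitrogen carries the two methylene carbons C1 and C4. H1 leaves C1 and H4 leaves C4, so H1-C1 breaks, C4-H4 breaks and H1-H4 forms. In the drawn product ring, C1-C7 and C6-C4 gain double-bond character and C7-C6 drops to a single bond. The one change stands on C6: a methyl group in one member, a methoxy group in the other. C6 carries neither of the departing hydrogens, and it sits next to C4, one of the two carbons that give one up.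

What should we look for, going by the structures alone? The forecaster reasoned that a methoxy group on C6 would stabilise the reactant by conjugation with the C7-C6 double bond. It judged that a methyl group could mimic this only weakly. It reasoned that the donor would gain comparatively less on the product ring. The forecaster expected part of the reactant's stabilisation to be gone at the transition state before the product ring could repay it. The forecaster concluded that the methyl member would have the lower barrier, and it guessed a size for the gap.

Before any energy goes on the board, the level is ωB97M-V/def2-TZVP//B3LYP-D3(BJ)/def2-SVP in the gas phase and the energies are given in electronic energy, unless something else is named; a barrier is counted from the reactant at its lowest located minimum. The blind forecast that the methyl member would have the lower barrier holds: the barrier in electronic energy above the reactant at its lowest located minimum at ωB97M-V/def2-TZVP//B3LYP-D3(BJ)/def2-SVP in the gas phase for the methoxy member, 63.6 kcal/mol, is higher than that for the methyl member, 61.4 kcal/mol. In the calculation, the barrier in electronic energy above the reactant at its lowest located minimum at ωB97M-V/def2-TZVP//B3LYP-D3(BJ)/def2-SVP in the gas phase of the methoxy member lies 2.2 kcal/mol above that of the methyl member. For the size of that gap, the blind forecast of 1.5 kcal/mol for the gap by which the methyl member would lie below the other, both barriers taken in electronic energy above the reactant at its lowest located minimum at ωB97M-V/def2-TZVP//B3LYP-D3(BJ)/def2-SVP in the gas phase, came out 0.7 kcal/mol too small, which counts as a hit.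

Now we turn to each member's transition state. For what comes next, bond orders are Wiberg bond orders in the IAO basis and charges are IAO charges, at B3LYP-D3(BJ)/def2-SVP. The group stands next to C4. We ask about C4-H4 next, with H1-C1 beside it. C4-H4 and H1-C1 are about equally far along at the transition state of the methyl member, and C4-H4 and H1-C1 are about equally far along at the transition state of the methoxy member. We place the saddle points on the path: the transition state is central in both members. Now we put the two saddle points side by side, bond by bond and atom by atom: the two members are about the same in the share of its change in bond order that H1-H4 has made, the share of its change in bond order that H1-C1 has made, the share of its change in bond order that C4-H4 has made, the charge on H1, the charge on C1, the charge on C4 and the charge on H4, all at the transition state.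

Where does each step end? The reaction energy in electronic energy between the separate, relaxed molecules of the two sides at ωB97M-V/def2-TZVP//B3LYP-D3(BJ)/def2-SVP in the gas phase for the methyl member, 18.3 kcal/mol, is lower than that for the methoxy member, 21.4 kcal/mol.

One pair of barriers remains for the board: the barrier in electronic energy above the reactant at its lowest located minimum at B3LYP-D3(BJ)/def2-SVP in the gas phase for the methoxy member, 60.4 kcal/mol, is higher than that for the methyl member, 58.6 kcal/mol.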